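`C[c:6]1[n:3][cH:4][n:1](C)[c:8]1C`

I start with the ring in which the bonds change. It has four atoms: N1, C4, C6 and C8. In the reactant `C[c:6]1[n:3][cH:4][n:1](C)[c:8]1C` they all sit in the five-membered ring, and N3 is the fifth member. C4 is the carbon that carries a hydrogen, and it stands between N1 and N3. C6 and C8 each carry a methyl group, and N1 carries one too.

Now the product, `C[C:6]1(/[C:8](C)=[N:1]/C)[N:3]=[CH:4]1`. I read it atom by atom. C4 is now joined to C6, so a three-membered ring of C6, N3 and C4 closes. C6-C4 forms. N1-C4 breaks. That opens the five-membered ring. N1 stays on C8, and in the drawing N1-C8 rises to a double bond. C8-C6 drops to a single bond, and C8 hangs on the small ring as a side chain. C6 ends with four single bonds. In the whole scheme this is `C[c:6]1[n:3][cH:4][n:1](C)[c:8]1C>>C[C:6]1(/[C:8](C)=[N:1]/C)[N:3]=[CH:4]1`.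

I write down my questions. Where do C4 and its two partners stand at the start of the stretch in which the bonds change? What is the energy there? Where on that stretch does the transition state lie? Which of the two bonds has come further at that place? How high is the top?

I fix the conventions and then walk. For the energies, the level is B3LYP-D3(BJ)/def2-SVP in the gas phase and the energies are given in electronic energy, unless something else is named; a barrier is counted from the minimum at the reactant end of the path. For the bonds, the bond orders are of Wiberg's kind, in the IAO basis and the charges are IAO charges.

I look at C4 near the reactant end of the stretch, at its distance to C6 and its bond to N1. The calculation gives that at 2% of the stretch of the path in which the bonds change the electronic energy at B3LYP-D3(BJ)/def2-SVP in the gas phase is 42.2 kcal/mol above the minimum at the reactant end of the path, with C6-C4 at 2.09 Å (bond order 0.02), N1-C4 at 1.44 Å (1.09).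

Next I want the place of the saddle point. According to the calculation, the transition state lies at 47% of the stretch of the path in which the bonds change. Then the question of the two bonds there: at the transition state, C6-C4 is further along than N1-C4. As for the form of the path, the path has a single stage.

I go on toward the product end. The thing to watch is again C4, now between a new partner and an old one. The calculation gives that at 76% of the stretch of the path in which the bonds change the electronic energy at B3LYP-D3(BJ)/def2-SVP in the gas phase is 98.6 kcal/mol above the minimum at the reactant end of the path, with C6-C4 at 1.49 Å (bond order 0.87), N1-C4 at 1.98 Å (0.29).

That leaves the height of the top. For the climb the calculation gives a barrier of 107.9 kcal/mol in electronic energy above the minimum at the reactant end of the path at B3LYP-D3(BJ)/def2-SVP in the gas phase. On the same geometries the calculation gives a barrier of 104.2 kcal/mol in electronic energy above the minimum at the reactant end of the path at ωB97M-V/def2-TZVP//B3LYP-D3(BJ)/def2-SVP in the gas phase.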